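The azide `CC[N:5]=[N+:6]=[N-:1]` has a chain of three nitrogens. N5 bears the ethyl group, N6 stands in the middle with the formal positive charge, and N1 at the far end carries the formal negative charge and no substituent. The alkyne `COC(=O)C[C:8]#[CH:7]` has its triple bond between C7 and C8. C7 carries a hydrogen. C8 carries a methylene group, and that methylene is joined to the carbonyl carbon of a methyl ester. Between the ester group and the triple bond stands this one methylene.

Which bonds can the two ends of the azide make to the two ends of the alkyne? Two pairings exist, and each closes a five-membered ring of N5, N6, N1, C7 and C8. On the substituted carbon at substituted nitrogen path, N5-C8 and N1-C7 form: `CC[N:5]=[N+:6]=[N-:1].COC(=O)C[C:8]#[CH:7]>>CC[n:5]1[n:6][n:1][cH:7][c:8]1CC(=O)OC`. The product `CC[n:5]1[n:6][n:1][cH:7][c:8]1CC(=O)OC` has the ethyl group and the ester-bearing methylene on neighbouring ring atoms. On the substituted carbon at terminal nitrogen path, N5-C7 and N1-C8 form: `CC[N:5]=[N+:6]=[N-:1].COC(=O)C[C:8]#[CH:7]>>CC[n:5]1[n:6][n:1][c:8](CC(=O)OC)[cH:7]1`. Its product is `CC[n:5]1[cH:7][c:8](CC(=O)OC)[n:1][n:6]1`, with C7 standing between the two substituted ring atoms.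

What would one expect from the structures alone? The forecaster reasoned that the methylene would insulate the triple bond from the ester group. It thought that the two alkyne ends would therefore differ little in electronic terms. The forecaster reasoned that the substituents would then tip the balance. The ethyl group on N5 and the methylene on C8 would be pushed toward each other on the path joining those two atoms. The forecaster argued that joining C8 to the bare N1 would keep the two groups apart. The forecaster expected that the substituted carbon at terminal nitrogen path would have the lower barrier, and it guessed a size for the gap as well.

Unless something else is named, barriers are counted from the separated molecules and given in electronic energy, in the gas phase, at ωB97M-V/def2-TZVP//B3LYP-D3(BJ)/def2-SVP. The blind forecast that the substituted carbon at terminal nitrogen path would have the lower barrier does not hold: the barrier in electronic energy above the separated molecules at ωB97M-V/def2-TZVP//B3LYP-D3(BJ)/def2-SVP in the gas phase on the substituted carbon at substituted nitrogen path, 17.4 kcal/mol, is lower than that on the substituted carbon at terminal nitrogen path, 19.3 kcal/mol. As for the size of the gap, the blind forecast of 1.5 kcal/mol for the gap by which the substituted carbon at terminal nitrogen path would lie below the other, both barriers taken in electronic energy above the separated molecules at ωB97M-V/def2-TZVP//B3LYP-D3(BJ)/def2-SVP in the gas phase, came out 3.4 kcal/mol too large.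

What do the two transition states look like? Each has its reacting atoms in a ring of five. The optimised structures have lengths of 2.22 Å for N5-C8 and 2.13 Å for N1-C7 at the transition state of the substituted carbon at substituted nitrogen path. Beside them stand lengths of 2.17 Å for N5-C7 and 2.23 Å for N1-C8 at the transition state of the substituted carbon at terminal nitrogen path.

Which path does the calculation favour? The substituted carbon at substituted nitrogen path is favoured over the substituted carbon at terminal nitrogen path, of the paths computed. Put as one number, the barrier in electronic energy above the separated molecules at ωB97M-V/def2-TZVP//B3LYP-D3(BJ)/def2-SVP in the gas phase of the substituted carbon at terminal nitrogen path lies 1.9 kcal/mol above that of the substituted carbon at substituted nitrogen path.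

How far have the bonds come at these saddle points? Bond orders are Wiberg bond orders in the IAO basis and charges are IAO charges, at B3LYP-D3(BJ)/def2-SVP. At the transition state of the substituted carbon at substituted nitrogen path, N1-C7 and N5-C8 are about equally far along. Likewise, at the transition state of the substituted carbon at terminal nitrogen path, N5-C7 and N1-C8 are about equally far along. On the position along the path, the transition state is early in both paths.

Where does the charge sit? On the terminal nitrogen, the charge on N1 at the transition state of the substituted carbon at substituted nitrogen path, -0.16 e, and that at the transition state of the substituted carbon at terminal nitrogen path, -0.18 e, are about the same. The two alkyne carbons of the substituted carbon at substituted nitrogen path carry -0.01 e on C8 at the transition state of the substituted carbon at substituted nitrogen path and -0.22 e on C7. Those of the other path carry -0.04 e on C8 at the transition state of the substituted carbon at terminal nitrogen path and -0.20 e on C7.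

What remains once the rings are closed? For the two products, the reaction energy in electronic energy between the separate, relaxed molecules of the two sides at ωB97M-V/def2-TZVP//B3LYP-D3(BJ)/def2-SVP in the gas phase on the substituted carbon at terminal nitrogen path, -78.4 kcal/mol, is lower than that on the substituted carbon at substituted nitrogen path, -77.1 kcal/mol. Last comes the pair of barriers from the geometry's own level: the barrier in electronic energy above the separated molecules at B3LYP-D3(BJ)/def2-SVP in the gas phase on the substituted carbon at terminal nitrogen path, 13.9 kcal/mol, is higher than that on the substituted carbon at substituted nitrogen path, 10.9 kcal/mol.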